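What happens at the transition state of the step `Fc1c(F)c(F)c([C:2]#[CH:6])c(F)c1F.Cl[B:5](Cl)[Cl:3]>>Fc1c(F)c(F)c(/[C:2](=[CH:6]/[Cl:3])[B:5](Cl)Cl)c(F)c1F`, in which partner A is `[CH:6]#[C:2]c1c(F)c(F)c(F)c(F)c1F`, which bears C2 and C6, and partner B is `Cl[B:5](Cl)[Cl:3]`, which bears Cl3 and B5, and how high is its barrier?

The answer starts from the computed frontier orbitals, with the HOMO of partner A at -7.2 eV at B3LYP-D3(BJ)/def2-SVP and the LUMO of partner A at -1.8 eV at B3LYP-D3(BJ)/def2-SVP. Across from them stand the HOMO of partner B at -8.6 eV at B3LYP-D3(BJ)/def2-SVP and the LUMO of partner B at -1.5 eV at B3LYP-D3(BJ)/def2-SVP. Which pairing of a filled with an empty orbital has the narrower gap? The gap from the HOMO of partner B to the LUMO of partner A at B3LYP-D3(BJ)/def2-SVP, 6.7 eV, is larger than the gap from the HOMO of partner A to the LUMO of partner B at B3LYP-D3(BJ)/def2-SVP, 5.7 eV.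

Now the structures. The step drawn here, read from left to right, is a haloboration of an alkyne, boron and the halogen adding to one side over four centres. C2 carries the ring with five fluorines, C6 carries the one hydrogen of the alkyne, and B5 carries three chlorines, of which Cl3 is the one that moves. Two bonds form, C2-B5 and C6-Cl3, and one breaks, B5-Cl3. The triple bond C2-C6 becomes a double bond. Four atoms take part: C2, C6, Cl3 and B5. How long are the three bonds at the saddle point, and how does the departure of Cl3 from boron relate to its arrival on C6?

The optimised saddle point has lengths of 1.74 Å for C2-B5 and 2.39 Å for C6-Cl3 and 1.94 Å for B5-Cl3 at the transition state. The path sets out from B5-Cl3 at 1.75 Å at the reactant end of the path and ends with C2-B5 at 1.57 Å at the product end of the path and C6-Cl3 at 1.73 Å.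

Bond orders are Wiberg bond orders in the IAO basis and charges are IAO charges, at B3LYP-D3(BJ)/def2-SVP. How far has each bond come? C2-B5 has made 61% of its change in bond order at the transition state, while C6-Cl3 has made 27% of its change in bond order. For the bond that breaks, B5-Cl3 has made 35% of its change in bond order. C2-B5 is further along than C6-Cl3 at the transition state. Along the path C6-Cl3 and B5-Cl3 change together. On average the three forming and breaking bonds stand at 41% of their change in bond order at the transition state, and this is a central transition state. The path runs in one stage.

Which partner gives electrons on the way there? Partner A has given up 0.25 e of charge at the transition state, and partner B has taken up 0.25 e of charge at the transition state.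

How high is the climb? Energies are given in electronic energy at ωB97M-V/def2-TZVP//B3LYP-D3(BJ)/def2-SVP in the gas phase and a barrier is counted from the complex of the two partners, unless something else is named. The calculation gives a 29.1 kcal/mol barrier in electronic energy above the complex of the two partners at ωB97M-V/def2-TZVP//B3LYP-D3(BJ)/def2-SVP in the gas phase.

What does it cost to bend each partner into shape? The electronic distortion energy of partner B at B3LYP-D3(BJ)/def2-SVP in the gas phase, 26.6 kcal/mol, is larger than that of partner A, 15.8 kcal/mol. The bent partners then meet with an electronic interaction energy of -21.7 kcal/mol between the two distorted partners at the transition state at B3LYP-D3(BJ)/def2-SVP in the gas phase.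

Where does the step end? Its two ends stand apart by a reaction energy of -11.7 kcal/mol in electronic energy between the minima at the two ends of the path at ωB97M-V/def2-TZVP//B3LYP-D3(BJ)/def2-SVP in the gas phase.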